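`CC(=O)[N-:1][N+:8](C)=[CH2:5].C=CC[CH:2]=[CH2:7]`

Two bonds have to be made here: C5-C2 forms and N1-C7 forms. The partners are `CC(=O)[N-:1][N+:8](C)=[CH2:5]` and `C=CC[CH:2]=[CH2:7]`, and what comes out is `C=CC[C@H:2]1[CH2:5][N:8](C)[N:1](C(C)=O)[CH2:7]1`.

Start with what the drawings show. In the nitrogen partner, N1 carries the formal negative charge and the acetyl group. Its neighbour N8 carries the formal positive charge and a methyl group, and it is joined by a double bond to the methylene carbon C5. In the hydrocarbon partner, C2 and C7 are the two carbons of one terminal double bond; C7 is the methylene end, and C2 bears the chain that leads on to the second vinyl group. That second vinyl group appears unchanged in the product as part of an allyl side chain. Three atoms of one partner, C5, N8 and N1, join up with two of the other, C2 and C7, so a ring closes. The ring as drawn in the product has five members, with the two nitrogens as neighbours and the allyl group on C2. On the way, C5-N8 drops to a single bond and C2-C7 drops to a single bond. The transition state has the exo shape.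

Three things are open. How high is the climb? Where along the path does the top lie? And how do the two new bonds stand at different places along the way?

Two conventions need saying once. On energies: unless something else is named, an energy here is an electronic energy at B3LYP-D3(BJ)/def2-SVP in the gas phase, and a barrier is counted from the complex of the two partners. On the bonds: by bond order is meant the Wiberg bond order in the IAO basis, by charge the IAO charge.

Now walk the path from the reactant end. The thing to look at in the molecule is the pair of gaps between the partners, the carbon-to-carbon gap and the nitrogen-to-carbon gap. In the calculation, 26% into the stretch of the path in which the bonds change, the electronic energy at B3LYP-D3(BJ)/def2-SVP in the gas phase stands at 6.4 kcal/mol above the complex of the two partners; C5-C2 is 2.61 Å long (bond order 0.11), N1-C7 is 2.50 Å long (0.12).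

Next comes the question of the top. According to the computed path, the transition state lies at 47% of the stretch of the path in which the bonds change. With the progress of the bond changes as the yardstick, judged by how far the bond changes have come, the transition state is early. The height of that top comes out as a barrier of 8.9 kcal/mol in electronic energy above the complex of the two partners at B3LYP-D3(BJ)/def2-SVP in the gas phase. On the same geometries, the second method yields a barrier of 12.7 kcal/mol in electronic energy above the complex of the two partners at ωB97M-V/def2-TZVP//B3LYP-D3(BJ)/def2-SVP in the gas phase.

Is there a resting place anywhere between the partners and the ring? As for the form of the profile, the path has a single stage.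

For each new bond there is also a midpoint to locate. For the carbon-carbon bond, C5-C2 reaches half of its change at 57% of the stretch of the path in which the bonds change. For the nitrogen-carbon bond, N1-C7 reaches half of its change at 63% of that stretch.

What remains is the product side of the top. The same two contacts are the ones to watch, now with an eye on where the energy stands relative to the starting complex. There, 77% into the stretch of the path in which the bonds change, the electronic energy at B3LYP-D3(BJ)/def2-SVP in the gas phase stands at 5.9 kcal/mol below the complex of the two partners; C5-C2 is 1.79 Å long (bond order 0.81), N1-C7 is 1.97 Å long (0.67).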